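The two partners are `N[CH:4]=[O:8]` and `CC[CH:7](C)[NH2:2]`. In the first, the carbonyl carbon C4 carries an amino group, one hydrogen and the doubly bonded oxygen O8. In the second, C7 carries a methyl group, an ethyl group, the hydrogen H7 and the amino nitrogen N2, which holds H2. The labelled reaction is `N[CH:4]=[O:8].CC[CH:7](C)[NH2:2]>>N[CH2:4][OH:8].[H]/[N:2]=[C:7](/C)CC`. Two hydrogens pass from one molecule to the other. C4-H7 forms and O8-H2 forms. H7-C7 breaks and H2-N2 breaks. In the drawn products C7-N2 rises to a double bond and C4-O8 drops to a single bond, so the products are `N[CH2:4][OH:8]` and `[H]/[N:2]=[C:7](/C)CC`. At the transition state the reacting atoms C4, H7, C7, N2, H2 and O8 form a ring of six atoms.

From the structures alone a forecaster tried to say how this double transfer runs. The forecaster reasoned that C7 is an ordinary alkyl carbon whose neighbouring nitrogen helps H7 to leave only to a limited degree. It reasoned that the amino group on C4 should make this carbonyl carbon a poor place for a hydrogen to arrive. The barrier was therefore expected to lie above that of a usual proton shift. The forecaster judged that the exchange of bonds would cost energy overall, and it expected the transition state to be late for that reason. The forecaster argued that H2 sits between two heteroatoms and should move readily. It thought that H2 on its way to O8 would build positive character at C4 and would prepare that carbon to take H7. O8-H2 was thus expected to change before H7-C7, and the path was expected to run in two stages through one saddle point.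

Two conventions come in before the path is followed. For the energies, unless something else is named, an energy here is an electronic energy at B3LYP-D3(BJ)/def2-SVP in the gas phase, and a barrier is counted from the complex of the two partners. For the bonds, by bond order is meant the Wiberg bond order in the IAO basis.

The place to look at the reactant end is the pair of contacts from H7 to C4 and from H2 to O8, set against the two bonds that still hold these hydrogens: at 1% of the stretch of the path in which the bonds change the electronic energy at B3LYP-D3(BJ)/def2-SVP in the gas phase is 17.3 kcal/mol above the complex of the two partners, with C4-H7 at 1.75 Å (bond order 0.08), O8-H2 at 1.86 Å (0.05), H7-C7 at 1.12 Å (0.83), H2-N2 at 1.02 Å (0.87). The next thing to watch is where each hydrogen stands between its old and its new partner near the middle of the stretch. There, at 50% of that stretch the energy is 44.3 kcal/mol, with C4-H7 at 1.30 Å (bond order 0.54), O8-H2 at 1.46 Å (0.21), H7-C7 at 1.48 Å (0.36), H2-N2 at 1.09 Å (0.69).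

Where does the top of the path lie? The calculation finds that the transition state comes at 57% of the stretch of the path in which the bonds change. On its position, the blind forecast that the transition state would be late does not hold: judged by how far the bond changes have come, the transition state is central. The climb to this saddle point amounts to a barrier in electronic energy above the complex of the two partners at B3LYP-D3(BJ)/def2-SVP in the gas phase that comes to 45.3 kcal/mol. The same geometries give, with the second functional, a barrier in electronic energy above the complex of the two partners at ωB97M-V/def2-TZVP//B3LYP-D3(BJ)/def2-SVP in the gas phase that comes to 49.3 kcal/mol. As for the height, the blind forecast of 39.0 kcal/mol for the barrier in electronic energy above the complex of the two partners at B3LYP-D3(BJ)/def2-SVP in the gas phase lies 6.3 kcal/mol under the calculated value.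

Do the two hydrogens travel as a pair or in turn? In the computed profile along the path O8-H2 lags behind C4-H7, and along the path C4-H7 changes before H2-N2. The blind forecast that O8-H2 would change before H7-C7 along the path is one that the numbers lean against: the bond orders near the middle of the stretch put H7-C7 ahead, though not by enough on every measure for a firm call. Concerning the shape of the path, the forecast that the path would run in two stages does not hold: the path runs in one stage.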